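In `C[c:6]1[cH:9][cH:2][cH:8]c(=O)o1` a methyl group sits on C6, the ring carbon bonded to the ring oxygen, and in `O=c1cccc(C(F)(F)F)o1` a trifluoromethyl group takes that place. The two lactones are otherwise drawn alike. Their partner is the alkyne `[CH:1]#[C:5]CO`, with a hydroxymethyl group on C5 and a hydrogen on C1. The methyl member is drawn as `C[c:6]1oc(=O)[cH:8][cH:2][cH:9]1.OC[C:5]#[CH:1]>>C[C@@:6]12OC(=O)[C@@H:8]([CH:2]=[CH:9]1)[C:5](CO)=[CH:1]2`. Two bonds form, C8-C5 and C6-C1, and C8 is the ring carbon next to the carbonyl carbon, across the ring from C6. In the drawn product C2-C9 rises to a double bond, C8-C2 and C9-C6 drop to single bonds, and C5-C1 passes from triple to double. The varied group therefore stands directly on an atom that gains a bond, and the second new bond closes at the opposite side of the ring.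

The forecaster reasoned from the structures alone that the lactone carbonyl would leave the ring poor in electrons. It argued that the trifluoromethyl group would make the ring poorer still. It reasoned that this should narrow the frontier gap toward a slightly donating alkyne. It thought that the trifluoromethyl group would also destabilize the reactant ring. It assumed that the two groups would be close in size at C6. It concluded that the trifluoromethyl member should have the lower barrier by a clear margin.

What follows is electronic energy at ωB97M-V/def2-TZVP on geometries from B3LYP-D3(BJ)/def2-SVP in the gas phase wherever nothing else is named, with each barrier counted from the separated molecules. On the direction of the effect, the blind forecast that the trifluoromethyl member would have the lower barrier holds: the barrier in electronic energy above the separated molecules at ωB97M-V/def2-TZVP//B3LYP-D3(BJ)/def2-SVP in the gas phase for the trifluoromethyl member, 20.0 kcal/mol, is lower than that for the methyl member, 22.0 kcal/mol. The blind forecast of 2.5 kcal/mol for the gap by which the trifluoromethyl member would lie below the other, both barriers taken in electronic energy above the separated molecules at ωB97M-V/def2-TZVP//B3LYP-D3(BJ)/def2-SVP in the gas phase, came out 0.5 kcal/mol too large, which counts as a hit. Across the pair, the barrier in electronic energy above the separated molecules at ωB97M-V/def2-TZVP//B3LYP-D3(BJ)/def2-SVP in the gas phase of the methyl member lies 2.0 kcal/mol above that of the trifluoromethyl member.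

Next come the two transition states. The new bond at the site of the change is C6-C1, with the varied group on one of its carbons. The bond orders are of Wiberg's kind, in the IAO basis, at B3LYP-D3(BJ)/def2-SVP. The two members are about the same in the C6-C1 distance, the share of its change in bond order that C8-C5 has made and the share of its change in bond order that C6-C1 has made, all at the transition state. The optimised structures show C8-C5 at 2.29 Å and C6-C1 at 2.15 Å at the transition state of the methyl member, and C8-C5 at 2.34 Å and C6-C1 at 2.14 Å at the transition state of the trifluoromethyl member. Turning to the bond that closes at the opposite side of the ring, C8-C5 at the transition state of the trifluoromethyl member, 2.34 Å, is longer than that bond at the transition state of the methyl member, 2.29 Å. Along the path, the transition state is early in both members.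

The step ends at the bridged lactone, `C[C@]12C=C[C@H](C(=O)O1)C(CO)=C2` in the methyl member and `O=C1O[C@]2(C(F)(F)F)C=C[C@H]1C(CO)=C2` in the trifluoromethyl member. For these two ends of the step, the reaction energy in electronic energy between the separate, relaxed molecules of the two sides at ωB97M-V/def2-TZVP//B3LYP-D3(BJ)/def2-SVP in the gas phase for the trifluoromethyl member, -43.9 kcal/mol, is lower than that for the methyl member, -39.6 kcal/mol. A second pair of barriers stands beside the first: the barrier in electronic energy above the separated molecules at B3LYP-D3(BJ)/def2-SVP in the gas phase for the methyl member, 18.1 kcal/mol, is higher than that for the trifluoromethyl member, 15.8 kcal/mol.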